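`C=C(C)[N:4](N)[O:3][CH3:5]`

Let us put the bonds on the board before anything else: C5-O3 breaks and C5-N4 forms, and these two changes are the whole step. We draw the reactant, `C=C(C)[N:4](N)[O:3][CH3:5]`. N4 carries the propenyl group, an amino group and O3, and O3 in turn carries the methyl carbon C5. In the product, `C=C(C)[N+:4](N)([O-:3])[CH3:5]`, the methyl group sits on N4, which now has four substituents and a formal positive charge, while O3 is left with a single partner and a formal negative charge. O3 and N4 are bonded to each other on both sides of the arrow, so the methyl group passes from one atom to its direct neighbour.

We located the saddle point and the minima on both sides of it at B3LYP-D3(BJ)/def2-SVP, and every other level we bring in is a single point on those structures. What is open, then? How high does the methyl group have to go to get across? And how much does the answer depend on the level we quote? Before any energy goes on the board we fix our convention: unless something else is named, an energy here is an electronic energy at B3LYP-D3(BJ)/def2-SVP in the gas phase, and a barrier is counted from the minimum at the reactant end of the path.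

We take the shifts before the barriers themselves. We start with the level whose name stands closest to that of the geometry's own, and we find that going from B3LYP-D3(BJ)/def2-SVP to B3LYP/def2-SVP//B3LYP-D3(BJ)/def2-SVP, in electronic energy in the gas phase, raises the barrier, counted from the minimum at the reactant end of the path, by 1.1 kcal/mol. For the level at the other end of our list, going from B3LYP-D3(BJ)/def2-SVP to ωB97M-V/def2-TZVP//B3LYP-D3(BJ)/def2-SVP, in electronic energy in the gas phase, lowers the barrier, counted from the minimum at the reactant end of the path, by 1.3 kcal/mol.

Now the heights themselves, written side by side for this one saddle point: the barrier in electronic energy above the minimum at the reactant end of the path in the gas phase, always with the saddle point and the minima on both sides as optimised at B3LYP-D3(BJ)/def2-SVP, comes to 73.2 kcal/mol at B3LYP-D3(BJ)/def2-SVP, 74.3 kcal/mol at B3LYP/def2-SVP, 74.3 kcal/mol at M06-2X/def2-TZVP and 72.0 kcal/mol at ωB97M-V/def2-TZVP.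

What remains is where the product end lies relative to the reactant end. On the geometry's own level we obtain a reaction energy in electronic energy between the minima at the two ends of the path at B3LYP-D3(BJ)/def2-SVP in the gas phase that comes to 17.6 kcal/mol. The next entry is a reaction energy in electronic energy between the minima at the two ends of the path at B3LYP/def2-SVP//B3LYP-D3(BJ)/def2-SVP in the gas phase that comes to 19.5 kcal/mol. Then we write down a reaction energy in electronic energy between the minima at the two ends of the path at M06-2X/def2-TZVP//B3LYP-D3(BJ)/def2-SVP in the gas phase that comes to 14.5 kcal/mol. The closing entry on the board is a reaction energy in electronic energy between the minima at the two ends of the path at ωB97M-V/def2-TZVP//B3LYP-D3(BJ)/def2-SVP in the gas phase that comes to 14.4 kcal/mol.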